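At the reactant end of the path every bond still stands as drawn on the left of the reaction `C[C@@H:9]1[CH:5]=[C:8](c2ccco2)[CH2:3][C:4]1=[O:1]>>C/[CH:9]=[CH:5]\[C:8](c1ccco1)=[CH2:3].[C-:4]#[O+:1]`. As drawn, from left to right, this step is a cheletropic loss of carbon monoxide from a cyclic ketone to a diene. The reactant, `C[C@@H:9]1[CH:5]=[C:8](c2ccco2)[CH2:3][C:4]1=[O:1]`, is a five-membered carbocycle holding one ketone and one ring alkene. Going round it, the atoms run C4, C9, C5, C8, C3 and back to C4. C4 is the carbonyl carbon and carries O1 by a double bond; its two ring neighbours are C9 and C3. C9 bears a methyl group and one hydrogen, and it is the one stereocentre of the molecule. C3 is a methylene group with two hydrogens and stands between C4 and C8. C5 bears one hydrogen and is joined to C8 by the ring double bond. C8 carries a furan ring, attached through the furan carbon next to the furan oxygen. Of the two atoms flanking the carbonyl carbon, C9 therefore bears the methyl group and C3 bears hydrogens alone. What the step must do can be read from the two sides of the reaction. C9-C4 breaks and C3-C4 breaks, and these are the two bonds that hold C4 in the ring; no bond forms as drawn. C4 and O1 leave as `[C-:4]#[O+:1]`, carbon monoxide, drawn with a negative formal charge on C4 and a positive one on O1. The C4-O1 bond, a double bond in the ketone, is drawn as a triple bond there. The four remaining carbons, C9, C5, C8 and C3, make up the open chain of the diene `[CH2:3]=[C:8](/[CH:5]=[CH:9]\C)c1ccco1`. In it C9-C5 rises to a double bond, C8-C3 rises to a double bond, and C5-C8 drops to a single bond. The diene has its methyl group on the end carbon C9, its methylene end at C3, and the furan ring on the inner carbon C8. C9 is no longer a stereocentre there, and C5 still bears its one hydrogen. Every hydrogen stays on the carbon that holds it in the reactant, and none of the furan bonds stands among those that change. Ten carbon atoms enter the step; nine stay in the diene and one leaves in carbon monoxide. At B3LYP-D3(BJ)/def2-SVP in the gas phase: electronic energies, counted from the minimum at the reactant end of the path; a bond's progress is the share made of its change in Wiberg bond order between the path's two ends. The barrier comes to 57.4 kcal/mol, the reaction energy to +31.6 kcal/mol. At the saddle point C9-C4 measures 2.17 Å (bond order 0.35) and C3-C4 measures 2.14 Å (bond order 0.40). At the saddle point the two breaking bonds have come 61% of their way on the mean; its class, 333 steps computed alike, has a median of 58%, with eight of ten from 56% to 60%: this step lies at the upper edge of that span, within a point of its end. Up to a reaction energy of +28.4 kcal/mol, their median, these steps make up the less uphill half, with saddle points at a median of 57%; the other half at 58%: within a point of each other: in this class the two halves do not part; this step is of the more uphill half. Three classes computed alike, in the order of their median reaction energies, each with that median and with the median of how far the bonds have come at its saddle points: a retro-Diels-Alder loss of dinitrogen from the bicyclic adduct of an azine and an alkene, 196 steps: -35.2 kcal/mol, 39%; a Wolff rearrangement, 90 steps: -23.2 kcal/mol, 40%; this step's class, 333 steps: +28.4 kcal/mol, 58%. Within 2 points of the median of this step's class: there lie eight of ten or more of its steps, and so much a next step of the class has to allow for. At the more reliable ωB97M-V/def2-TZVP the median reaction energy for the Wolff rearrangement would be about -33 kcal/mol in place of -23.2 kcal/mol.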